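The drawing to start from is `CC/[N+:1]([O-:4])=[CH:8]/c1ccccc1.FC(F)(F)[C:3]#[CH:6]>>CC[N:1]1[O:4][CH:6]=[C:3](C(F)(F)F)[C@H:8]1c1ccccc1`. On the left, C8 carries a phenyl ring and a hydrogen and is double-bonded to N1. N1 carries an ethyl group and O4, and O4 bears the negative charge. In the other molecule, C3 carries the trifluoromethyl group, C6 carries a hydrogen, and a triple bond joins the two. As drawn, from left to right, this step is a 1,3-dipolar cycloaddition of a nitrone to an alkyne. Reading across the arrow, C8-C3 forms and O4-C6 forms. The atoms N1, O4, C6, C3 and C8 make up a five-membered ring in the product. C8-N1 drops to a single bond, and C3-C6 is a double bond on the right.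

How hard should this be? The forecaster reasoned that an alkyne should be slow to rehybridize. The trifluoromethyl group should pull down the acceptor orbital of the alkyne and speed the step. Conjugation of the phenyl ring with the nitrone should slightly raise the barrier. The forecaster expected the reaction to release energy because two pi bonds would become two sigma bonds. It reasoned that the weak alkyne pi bond should add to that release. It thought that the double bond in the new ring and the lost stabilization of the nitrone would take some of it back.

Now for numbers. At the transition state the reacting atoms form a ring of five atoms. To put a height on it, unless the sentence names something else, read every energy as electronic energy at ωB97M-V/def2-TZVP on geometries from B3LYP-D3(BJ)/def2-SVP in the gas phase and every barrier as measured from the separated molecules. The calculation gives a 10.4 kcal/mol barrier above the separated molecules, in electronic energy at ωB97M-V/def2-TZVP//B3LYP-D3(BJ)/def2-SVP in the gas phase. On the height of the step, the blind forecast of 14.0 kcal/mol for the barrier in electronic energy above the separated molecules at ωB97M-V/def2-TZVP//B3LYP-D3(BJ)/def2-SVP in the gas phase was 3.6 kcal/mol too high.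

Anyone planning a reaction wants to see that one saddle point quoted in its other forms too. The next entry is an 11.5 kcal/mol barrier above the separated molecules, in electronic energy with zero-point energy at ωB97M-V/def2-TZVP//B3LYP-D3(BJ)/def2-SVP in the gas phase. Beside it stands an 11.0 kcal/mol barrier above the separated molecules, in enthalpy at ωB97M-V/def2-TZVP//B3LYP-D3(BJ)/def2-SVP in the gas phase.

The free energy of activation is the gap in Gibbs free energy between the starting molecules and the saddle point, the quantity that governs the rate of a step.

Here that quantity first appears as a 23.8 kcal/mol barrier above the separated molecules, in free energy (harmonic, 1 atm) at ωB97M-V/def2-TZVP//B3LYP-D3(BJ)/def2-SVP in the gas phase. Handling the low modes differently yields a 24.9 kcal/mol barrier above the separated molecules, in free energy (low modes after Grimme, 1 atm) at ωB97M-V/def2-TZVP//B3LYP-D3(BJ)/def2-SVP in the gas phase. A switch of standard state brings a 21.9 kcal/mol barrier above the separated molecules, in free energy (harmonic, 1 M) at ωB97M-V/def2-TZVP//B3LYP-D3(BJ)/def2-SVP in the gas phase. With both choices made, the figure is a 23.0 kcal/mol barrier above the separated molecules, in free energy (low modes after Grimme, 1 M) at ωB97M-V/def2-TZVP//B3LYP-D3(BJ)/def2-SVP in the gas phase.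

That leaves the place where the step leads. The step ends with a reaction energy of -45.8 kcal/mol between the minima at the two ends of the path, in electronic energy at ωB97M-V/def2-TZVP//B3LYP-D3(BJ)/def2-SVP in the gas phase. The same end points show a reaction energy of -41.6 kcal/mol between the minima at the two ends of the path, in electronic energy at B3LYP-D3(BJ)/def2-SVP in the gas phase. The last figure is a reaction energy of -52.8 kcal/mol between the separate, relaxed molecules of the two sides, in electronic energy at ωB97M-V/def2-TZVP//B3LYP-D3(BJ)/def2-SVP in the gas phase. The blind forecast of -42.0 kcal/mol for the reaction energy in electronic energy between the separate, relaxed molecules of the two sides at ωB97M-V/def2-TZVP//B3LYP-D3(BJ)/def2-SVP in the gas phase was 10.8 kcal/mol too high.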